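`C[C:1]1=[CH:6][CH2:2][S:4](=O)(=O)[CH2:3][CH:8]=[C:7]1c1cc(F)cc(F)c1`

C2-S4 and C3-S4 are the two bonds that have to be broken in `C[C:1]1=[CH:6][CH2:2][S:4](=O)(=O)[CH2:3][CH:8]=[C:7]1c1cc(F)cc(F)c1>>C/[C:1]([CH:6]=[CH2:2])=[C:7](\c1cc(F)cc(F)c1)[CH:8]=[CH2:3].O=[S:4]=O`. As drawn, from left to right, this step is a cheletropic loss of sulfur dioxide from a 2,7-dihydrothiepine 1,1-dioxide to a hexa-1,3,5-triene whose middle double bond is cis along the chain. In the triene that forms, the chain runs cis through the middle double bond, so the two other groups on that bond, one of them a methyl group, stand cis to each other; whether the bond is labelled E or Z depends only on the priority ranks of its groups.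

Start with the reactant, `C[C:1]1=[CH:6][CH2:2][S:4](=O)(=O)[CH2:3][CH:8]=[C:7]1c1cc(F)cc(F)c1`. Its ring runs C1, C6, C2, S4, C3, C8, C7 and back to C1. S4 is the sulfur, and it carries two oxygens, each by a double bond. On either side of S4 sits a methylene carbon, C2 on one side and C3 on the other, and these two carbons are the ones that part from sulfur. Each methylene carbon is joined to a ring alkene carbon: C2 to C6, and C3 to C8. C6 and C8 each bear one hydrogen. The ring double bonds are C1-C6 and C7-C8, with the single bond C1-C7 between them, so the four carbons C6, C1, C7 and C8 form a diene inside the ring.

The substituents stand on the inner pair of that diene. C1 carries a methyl group. C7 carries a phenyl ring with a fluorine atom at each of its two meta positions. C2, C3, C6 and C8 carry hydrogens and no other groups. C1 reaches C2 by way of C6, and C7 reaches C3 by way of C8, so the two sides of the ring differ in what stands on C1 and on C7.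

Now trace the bonds to the products. S4 leaves with its two oxygens as sulfur dioxide, `O=S=O`. No bond forms between C2 and C3, so the ring opens to a chain of six carbons, C2, C6, C1, C7, C8, C3 in a row, `[CH2:2]=[CH:6]/[C:1](C)=[C:7](\[CH:8]=[CH2:3])c1cc(F)cc(F)c1`. C2-C6 rises to a double bond, and C8-C3 rises to a double bond, so C2 and C3 become the methylene ends of two vinyl groups. C1-C7 rises to a double bond. C6-C1 drops to a single bond, and C7-C8 drops to a single bond. The methyl group stays on C1 and the fluorinated phenyl ring stays on C7, and each of these two carbons now also carries a vinyl group.

How far have C2-S4 and C3-S4 come at the saddle point?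

How far a bond has come means the share that it has made of its change in Wiberg bond order between the path's two ends; energies are electronic, at B3LYP-D3(BJ)/def2-SVP, in the gas phase, counted from the minimum at the reactant end of the path. 23.1 kcal/mol up to the saddle point, +16.1 kcal/mol from end to end of the path. At the saddle point C2-S4 measures 2.31 Å (bond order 0.30) and C3-S4 measures 2.49 Å (bond order 0.20). 67%: so far, on the mean, the two breaking bonds have come at the saddle point; over 106 steps of the class, computed alike, the median is 64%, and the middle eight tenths run from 59% to 67%: this step lies at the upper edge of that span, within a point of its end. These steps split at their median reaction energy, +12.3 kcal/mol: the less uphill half has its saddle points at a median of 63%, the other half at 65%: 2 points apart, the less uphill half the less far along, but step by step the tie is weak (a correlation of +0.47 between reaction energy and progress; under +0.50): in this class the two halves do not part clearly; this step is of the more uphill half. Three classes computed alike, in the order of their median reaction energies, each with that median and with the median of how far the bonds have come at its saddle points: a diimide reduction of an alkene, 231 steps: -71.4 kcal/mol, 21%; a 1,3-dipolar cycloaddition of a nitrile oxide to a carbonyl group, 72 steps: -27.9 kcal/mol, 30%; this step's class, 106 steps: +12.3 kcal/mol, 64%. Eight of ten or more of the steps of this step's class keep within 5 points of its median; allow for as much on a next step of the class. On the same geometries the more reliable ωB97M-V/def2-TZVP gives this step a barrier of 40.2 kcal/mol and a reaction energy of +25.5 kcal/mol. At ωB97M-V/def2-TZVP the median reaction energy for this step's class would be about +22 kcal/mol in place of +12.3 kcal/mol. At ωB97M-V/def2-TZVP the median reaction energy for the 1,3-dipolar cycloaddition of a nitrile oxide to a carbonyl group would be about -38 kcal/mol in place of -27.9 kcal/mol.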